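`C[c:7]1[n:1][n:4](-c2cccc(C(=O)C(F)(F)F)c2)[c:9](=O)[o:3]1`

The five-membered ring of the reactant holds C7, N1, N4, C9 and O3. C7 carries a methyl group and is bonded to N1 and O3. N4 carries a phenyl ring with a trifluoroacetyl group in the meta position, and it is bonded to N1 and C9. C9 carries a carbonyl oxygen outside the ring and is bonded to O3. The reaction as drawn is `C[c:7]1[n:1][n:4](-c2cccc(C(=O)C(F)(F)F)c2)[c:9](=O)[o:3]1>>C[C:7]#[N+:1][N-:4]c1cccc(C(=O)C(F)(F)F)c1.O=[C:9]=[O:3]`. The step drawn here, read from left to right, is a loss of carbon dioxide from a 1,3,4-oxadiazol-2(3H)-one to a nitrile imine.

Two bonds break, C7-O3 and N4-C9, and the ring opens into two molecules. C9 departs with O3 and its carbonyl oxygen as carbon dioxide, in which C9-O3 rises to a double bond. The other fragment keeps the methyl group on C7 and the aryl group on N4. In that fragment C7-N1 is drawn as a triple bond, N1 bears a formal positive charge and N4 a formal negative one.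

The saddle point of this step and the minima on both sides were optimised at B3LYP-D3(BJ)/def2-SVP, and every other level named below is a single point on those geometries. How high is the barrier at the level of the geometry? What does each of the other levels do to it? And what separates the two ends of the path at each level?

Barriers are counted from the reactant at its lowest located minimum; unless something else is named they are given in electronic energy, in the gas phase, at B3LYP-D3(BJ)/def2-SVP. Three further levels stand on these geometries, and their shifts come ahead of the barriers. Taking them in turn, going from B3LYP-D3(BJ)/def2-SVP to PBE0-D3(BJ)/def2-SVP//B3LYP-D3(BJ)/def2-SVP, in electronic energy in the gas phase, raises the barrier, counted from the reactant at its lowest located minimum, by 6.0 kcal/mol. Next in line, going from B3LYP-D3(BJ)/def2-SVP to ωB97X-D/def2-SVP//B3LYP-D3(BJ)/def2-SVP, in electronic energy in the gas phase, raises the barrier, counted from the reactant at its lowest located minimum, by 6.9 kcal/mol. With a change of basis set as well, going from B3LYP-D3(BJ)/def2-SVP to ωB97M-V/def2-TZVP//B3LYP-D3(BJ)/def2-SVP, in electronic energy in the gas phase, raises the barrier, counted from the reactant at its lowest located minimum, by 5.5 kcal/mol.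

The barriers themselves come in the same order. For the opening of the ring, the calculation arrives at a barrier in electronic energy above the reactant at its lowest located minimum at B3LYP-D3(BJ)/def2-SVP in the gas phase that comes to 53.4 kcal/mol. The first single point supplies a barrier in electronic energy above the reactant at its lowest located minimum at PBE0-D3(BJ)/def2-SVP//B3LYP-D3(BJ)/def2-SVP in the gas phase that comes to 59.4 kcal/mol. Beside it stands a barrier in electronic energy above the reactant at its lowest located minimum at ωB97X-D/def2-SVP//B3LYP-D3(BJ)/def2-SVP in the gas phase that comes to 60.3 kcal/mol. The remaining single point yields a barrier in electronic energy above the reactant at its lowest located minimum at ωB97M-V/def2-TZVP//B3LYP-D3(BJ)/def2-SVP in the gas phase that comes to 58.9 kcal/mol.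

Now the two ends of the path. The nitrile imine and carbon dioxide stand against the reactant with a 43.2 kcal/mol reaction energy in electronic energy between the separate, relaxed molecules of the two sides at B3LYP-D3(BJ)/def2-SVP in the gas phase. Single points on the minima then supply a 50.5 kcal/mol reaction energy in electronic energy between the separate, relaxed molecules of the two sides at PBE0-D3(BJ)/def2-SVP//B3LYP-D3(BJ)/def2-SVP in the gas phase. Next stands a 49.4 kcal/mol reaction energy in electronic energy between the separate, relaxed molecules of the two sides at ωB97X-D/def2-SVP//B3LYP-D3(BJ)/def2-SVP in the gas phase. The remaining level closes the series with a 46.9 kcal/mol reaction energy in electronic energy between the separate, relaxed molecules of the two sides at ωB97M-V/def2-TZVP//B3LYP-D3(BJ)/def2-SVP in the gas phase.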